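The bonds that have to be made can be read off the labelled drawing `C[CH:9]=[N+:3]=[N-:8].C/[CH:2]=[N:1]/c1ccc(Cl)cc1>>C[C@H:9]1[N:3]=[N:8][N:1](c2ccc(Cl)cc2)[C@@H:2]1C`: C9-C2 and N8-N1 are new on the product side, and neither has a counterpart in the two starting molecules. The step drawn here, read from left to right, is a 1,3-dipolar cycloaddition of a diazo compound to an imine. The left side holds two separate molecules. One is diazoethane, `C[CH:9]=[N+:3]=[N-:8]`, an open chain in which C9 carries a methyl group and one hydrogen and is doubly bonded to N3; N3 bears a formal positive charge and N8, at the end of the chain, a formal negative charge. The other is the imine `C/[CH:2]=[N:1]/c1ccc(Cl)cc1`, in which C2 carries a methyl group and one hydrogen and N1 carries a para-chlorophenyl group. No atom leaves either molecule, and no bond as drawn is cut outright. C9-N3 drops to a single bond, and C2-N1 drops to a single bond. The right side is one neutral molecule, the triazoline `C[C@H:9]1[N:3]=[N:8][N:1](c2ccc(Cl)cc2)[C@@H:2]1C`, whose five-membered ring runs C9, N3, N8, N1, C2 and back to C9. N1 has three single bonds, to N8, to C2 and to the aryl ring. C9 and C2 each bear a methyl group and a hydrogen, and the drawing gives each of them a defined configuration. The formal charges on N3 and N8 are gone. The energies are electronic, in the gas phase; only the level of the energy changes: the geometries are those of B3LYP-D3(BJ)/def2-SVP; reaction energies are differences between the separate, relaxed molecules of the two sides. This step's reaction energy reads -21.2 kcal/mol at B3LYP/def2-SVP and -28.9 kcal/mol at B3LYP-D3(BJ)/def2-SVP: a shift of -7.7 kcal/mol. Among the 68 steps counted for this class, the same change of level shifts the reaction energy by -7.8 kcal/mol in the median, by -9.2 kcal/mol to -6.0 kcal/mol in eight of ten; among those counted, this step lies inside that span. On a further step of the class, its reaction energy at B3LYP/def2-SVP less 7.8 kcal/mol stands for the one at B3LYP-D3(BJ)/def2-SVP, usually to within 1.8 kcal/mol, that span's farthest reach from its median; what the margin covers is the shift's spread among the counted steps, not the error of either level. Applied to this step, the rule turns -21.2 kcal/mol into -29.0 kcal/mol (less 7.8 kcal/mol), against -28.9 kcal/mol at B3LYP-D3(BJ)/def2-SVP; 0.1 kcal/mol apart, inside the margin.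

How often such an estimate holds was counted on some computed cases of the class; for further cases it may hold less often.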